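`CC(C)/[CH:8]=[CH:2]\[CH2:7][O:3][C:4]#[N:1]>>CC(C)[C@@H:8]([CH:2]=[CH2:7])[N:1]=[C:4]=[O:3]`

`CC(C)O/[CH:8]=[CH:2]\[CH2:7][O:3][C:4]#[N:1]>>CC(C)O[C@@H:8]([CH:2]=[CH2:7])[N:1]=[C:4]=[O:3]`

The two reactions shown share their class: either one, taken from left to right as drawn, is a [3,3]-sigmatropic rearrangement of an allylic cyanate or thiocyanate to an isocyanate or isothiocyanate.

The isopropyl member and the isopropoxy member share one reacting chain. On the left-hand side of each stands an allylic cyanate: C8 is double-bonded to C2, C2 is bonded to C7, C7 carries O3, O3 is bonded to C4, and C4 is triple-bonded to N1. On the right-hand side of each stands an isocyanate whose nitrogen, N1, is bonded to C8, with a carbon-carbon double bond at the chain end. The N1-C8 bond is new on the right-hand side, and the O3-C7 bond is gone from it. C7-C2 rises to a double bond, C4-O3 rises to a double bond, and C2-C8 drops to a single bond, while N1-C4, triple on the left-hand side, is double on the right-hand side. The one group that is changed stands on C8. In the isopropyl member C8 carries an isopropyl group, attached through its central carbon; in the isopropoxy member C8 carries an isopropoxy group, attached through its oxygen. On each side, the group sits directly on C8, an atom whose bonds change, and C2 lies between C8 and C7.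

Which member has the lower, that is the more negative, reaction energy is said only for differences above 1.0 kcal/mol; either member's reaction energy is a difference between the reactant and the product, each at its lowest located minimum: right-hand side less left-hand side; the four numbers rest on the structures optimised at B3LYP-D3(BJ)/def2-SVP, on which the harmonic frequencies are computed at the same level; only the kind of energy changes; level and medium stay B3LYP-D3(BJ)/def2-SVP and the gas phase; in the zero-point-corrected energy each molecule's electronic energy is raised by the zero-point energy of its harmonic vibrations.

Taken in electronic energy, the reaction energy is -30.3 kcal/mol in the isopropyl member's case and -25.0 kcal/mol in the isopropoxy member's; the two differ by 5.3 kcal/mol, with the isopropyl member the lower.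

In the zero-point-corrected energy the isopropyl member shows a reaction energy of -30.4 kcal/mol, the isopropoxy member one of -25.2 kcal/mol: the isopropyl member is lower in reaction energy by 5.2 kcal/mol.

On paper, the isopropoxy member's reaction forwards and the isopropyl member's backwards add up to an exchange, whose energy is the isopropoxy member's reaction energy less the isopropyl member's.

Between electronic energy and the zero-point-corrected energy the shifts in reaction energy are -0.1 kcal/mol for the isopropyl member, -0.2 kcal/mol for the isopropoxy member; with its sign, the difference is +5.3 kcal/mol before and +5.2 kcal/mol after the change, 0.1 kcal/mol apart.

For this class the count runs over 205 pairs, which draw on 147 reactions: this change of the kind of energy shifts a reaction energy by 0.4 kcal/mol and the difference within a pair by 0.2 kcal/mol, median sizes; in eight pairs out of ten the difference changes by at most 0.4 kcal/mol; 151 pairs can be ranked in electronic energy, and in the zero-point-corrected energy the ranking is unchanged in 148, reversed in none and lost, as too close, in 3; this pair is part of that count.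

For one more pair from the class, estimate the difference in the zero-point-corrected energy by the one in electronic energy; eight times out of ten the two lie within 0.4 kcal/mol; in 148 of the 151 ranked pairs the lower member stays the same; for a single reaction energy the median shift is 0.4 kcal/mol, two times the difference's 0.2 kcal/mol or more; the counts compare one setting with the other and give no verdict on the harmonic treatment.

The rule, applied to this pair, misses by 0.1 kcal/mol, within the 0.4 kcal/mol allowed; the isopropyl member stays the lower member, in electronic energy and in the zero-point-corrected energy.

How often such an estimate holds was counted on some computed cases of the class; for further cases it may hold less often.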